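`CC[C:8](C)=[N+:7]=[N-:3].c1ccc(C[C:5]#[CH:9])nc1`

Five atoms make up the ring in which the bonds change: C8, N7, N3, C9 and C5. Take none of that on trust; check it against the reaction as drawn: `CC[C:8](C)=[N+:7]=[N-:3].c1ccc(C[C:5]#[CH:9])nc1>>CC[C@@:8]1(C)[N:7]=[N:3][CH:9]=[C:5]1Cc1ccccn1`. The step drawn here, read from left to right, is a 1,3-dipolar cycloaddition of a diazo compound to an alkyne. A note on terms: by bond order is meant the Wiberg bond order in the IAO basis, by charge the IAO charge.

Count the atoms again. C8, N7 and N3 belong to one partner, C9 and C5 to the other. On the left, C8 carries a methyl group and an ethyl group and is doubly bonded to N7, which bears the formal positive charge. N3 closes the chain and bears the formal negative charge. In the other partner, C9 is the terminal alkyne carbon with its hydrogen, and C5 is the inner alkyne carbon, joined through a methylene group to the pyridine ring.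

Now compare the two sides. Two bonds form, C8-C5 and N3-C9. C8-N7, drawn double on the left, drops to a single bond. C5-C9 is drawn triple on the left and double on the right. On the right, the five atoms stand in one ring. C8 there carries four different neighbours: the methyl group, the ethyl group, N7 and C5. C5 keeps its methylene group and C9 keeps its hydrogen. The pyridine ring stands outside the five atoms, and none of its bonds is drawn as changing.

The drawing holds no energies and no distances; for those the calculation must speak. The setting, unless another is named: electronic energy, B3LYP-D3(BJ)/def2-SVP, the gas phase, with a barrier measured from the complex of the two partners.

How far apart do C8 and C5 stand, and N3 and C9, at the opening of the stretch in which the bonds change? 1% of the way along the stretch of the path in which the bonds change, the electronic energy at B3LYP-D3(BJ)/def2-SVP in the gas phase lies 9.0 kcal/mol above the complex of the two partners; C8-C5 measures 2.70 Å (bond order 0.06), N3-C9 measures 2.57 Å (0.06).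

Where does the transition state lie? The transition state comes at 32% of the stretch of the path in which the bonds change. What do C8-C5 and N3-C9 show at that place? 32% of the way along the stretch of the path in which the bonds change, the electronic energy at B3LYP-D3(BJ)/def2-SVP in the gas phase lies 16.6 kcal/mol above the complex of the two partners; C8-C5 measures 2.33 Å (bond order 0.28), N3-C9 measures 2.26 Å (0.27).

How high is that point? The calculation finds a 16.6 kcal/mol barrier at B3LYP-D3(BJ)/def2-SVP in the gas phase, in electronic energy, above the complex of the two partners. Beside it stands an 18.5 kcal/mol barrier at ωB97M-V/def2-TZVP//B3LYP-D3(BJ)/def2-SVP in the gas phase, in electronic energy, above the complex of the two partners.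

Is this transition state early or late? Early or late is judged here by the bond orders: on average the two forming bonds have come 26% of their way at the transition state (early under 40%, late over 60%), which makes it early; the place on the way, in per cent of the stretch, is a second measure. The path runs in one stage.

And what do C8-C5 and N3-C9 show at the close of that stretch? 100% of the way along the stretch of the path in which the bonds change, the electronic energy at B3LYP-D3(BJ)/def2-SVP in the gas phase lies 43.5 kcal/mol below the complex of the two partners; C8-C5 measures 1.58 Å (bond order 0.96), N3-C9 measures 1.53 Å (1.02). From the point at 100% of that stretch the energy has 6.8 kcal/mol yet to fall to the minimum at the product end of the path. The calculation gives a -50.3 kcal/mol reaction energy at B3LYP-D3(BJ)/def2-SVP in the gas phase, in electronic energy, between the minima at the two ends of the path.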